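`Clc1ccc([NH2+:6]/[C:8](=C\Br)[O-:3])cc1.[OH2:4]`

The bonds to be made are H6-O4 and O3-H4, the bonds to be broken H6-N6 and O4-H4, and none of the four is to be taken on trust. All of them stand in the reaction as drawn, `Clc1ccc([NH2+:6]/[C:8](=C\Br)[O-:3])cc1.[OH2:4]>>Clc1ccc([NH:6]/[C:8](=C\Br)[OH:3])cc1.[OH2:4]`.

The step drawn here, read from left to right, is a proton transfer step of an addition of a nitrogen nucleophile to a heterocumulene (the proton moves in the zwitterion over one relay molecule).

Read the left side with care. N6 is bonded to the chlorinated benzene ring and to C8, holds H6 and one further hydrogen, and bears the formal positive charge. O3, also bonded to C8, bears the formal negative charge. C8 carries a double bond to the carbon that holds the bromine. The water molecule offers O4 and H4. On the right side N6 is neutral and holds one hydrogen, O3 is neutral and holds the former H4, and O4 holds the former H6. Count the hydrogens on O4: two on each side, yet one of them has been exchanged. The hydrogen that leaves N6 is H6, and the hydrogen that reaches O3 is H4, so these are two different atoms.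

Heights and distances have to come from the calculation. Unless something else is named, an energy here is an electronic energy at B3LYP-D3(BJ)/ma-def2-SVP (with p functions on hydrogen) in a conductor-like polarizable continuum model of water, and a barrier is counted from the complex of the two partners; the geometries were optimised in that medium too. The bond orders are of Wiberg's kind, in the IAO basis.

Take the atoms that must meet: how far is H6 from O4, and how far is H4 from O3? 2% into the stretch of the path in which the bonds change, the electronic energy at B3LYP-D3(BJ)/ma-def2-SVP (with p functions on hydrogen) in a conductor-like polarizable continuum model of water stands at 0.9 kcal/mol above the complex of the two partners; H6-O4 is 1.65 Å long (bond order 0.15), O3-H4 is 1.65 Å long (0.14), H6-N6 is 1.06 Å long (0.73), O4-H4 is 1.00 Å long (0.73).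

Where on the path does the transition state lie? The transition state comes at 40% of the stretch of the path in which the bonds change. Is that to be called early, central or late? Judged by how far the bond changes have come, the transition state is central.

How high is it? The calculation finds a barrier of 7.3 kcal/mol in electronic energy above the complex of the two partners at B3LYP-D3(BJ)/ma-def2-SVP (with p functions on hydrogen) in a conductor-like polarizable continuum model of water. Beside it stands a barrier of 8.4 kcal/mol in electronic energy above the complex of the two partners at ωB97M-V/def2-TZVP//B3LYP-D3(BJ)/ma-def2-SVP (with p functions on hydrogen) in a conductor-like polarizable continuum model of water.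

Does one bond on H4 run ahead of the other, or do O3-H4 and O4-H4 move as a pair? Along the path O3-H4 and O4-H4 change together. And on H6, does the bond to O4 outrun the bond to N6 at the saddle point? At the transition state, H6-O4 and H6-N6 are about equally far along. The path has a single stage.

What has become of H6 and H4 past the saddle point? 74% into the stretch of the path in which the bonds change, the electronic energy at B3LYP-D3(BJ)/ma-def2-SVP (with p functions on hydrogen) in a conductor-like polarizable continuum model of water stands at 5.2 kcal/mol below the complex of the two partners; H6-O4 is 0.99 Å long (bond order 0.74), O3-H4 is 1.01 Å long (0.68), H6-N6 is 1.73 Å long (0.13), O4-H4 is 1.55 Å long (0.18). The point at 74% of that stretch is not the path's end: its energy stands 6.5 kcal/mol above the minimum at the product end of the path. The step has a reaction energy of -11.7 kcal/mol in electronic energy between the minima at the two ends of the path at B3LYP-D3(BJ)/ma-def2-SVP (with p functions on hydrogen) in a conductor-like polarizable continuum model of water.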